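`C=[C:9]1[O:3][C:5](=O)[C@@:1]1(C)C(OC)OC`

Which bonds have to be made and broken among C1, C5, O3 and C9? Read them off the reaction as drawn: `C=[C:9]1[O:3][C:5](=O)[C@@:1]1(C)C(OC)OC>>C=[C:9]=[O:3].COC(OC)[C:1](C)=[C:5]=O`. The step drawn here, read from left to right, is a [2+2] cycloreversion of a 4-alkylidene beta-lactone to two ketenes. Start on the left, with `C=[C:9]1[O:3][C:5](=O)[C@@:1]1(C)C(OC)OC`. You have a four-membered ring there, and its atoms run C1, C5, O3, C9. What stands on the right? Two separate molecules: the ketene `C=[C:9]=[O:3]`, which holds C9 and O3, and the ketene `COC(OC)[C:1](C)=[C:5]=O`, which holds C1 and C5. Which bonds are gone? C1-C9 breaks and C5-O3 breaks, and these two bonds are the only links between the two product molecules in the reactant. And what is new on the product side? Every pair of atoms bonded on the right among these four is already bonded on the left: C1-C5 rises to a double bond, and O3-C9 rises to a double bond. What sits at the reacting atoms? C9 bears the exocyclic methylene group and C5 bears its carbonyl oxygen, and each of these two carbons ends as the central carbon of a ketene. C1 is a stereocentre in the reactant, bearing a methyl group and a dimethoxymethyl group. In the product C1 is the doubly bonded end of a ketene, and the stereocentre is gone. The two reaction energies told here are taken between the separate, relaxed molecules of the two sides, as the product side's energy less the reactant side's; the class is one in which one molecule becomes two; energies, geometries and harmonic frequencies alike come from B3LYP-D3(BJ)/def2-SVP, gas phase. The electronic reaction energy of this step, 31.1 kcal/mol, becomes 26.2 kcal/mol with zero-point energy: the correction amounts to -4.9 kcal/mol. Zero-point energy is what vibrations hold even at absolute zero; two molecules made from one have fewer vibrations together than the one had. Class aside, over 8,144 computed steps in which one molecule becomes two, none larger than 24 non-hydrogen atoms, -3.8 kcal/mol is the median correction, and from -5.0 kcal/mol to -2.4 kcal/mol lie four in five; for a step whose class is not counted, that gives: electronic reaction energy less 3.8 kcal/mol, margin 1.4 kcal/mol. The 54 steps counted for this class have their median correction at -4.9 kcal/mol, and four in five of the corrections lie between -5.3 kcal/mol and -4.5 kcal/mol; the step told here stands inside that range. On a further step of the class the estimate of the reaction energy with zero-point energy is its electronic reaction energy less 4.9 kcal/mol, give or take 0.4 kcal/mol, as far as that range reaches from the median; a margin here is on the correction alone, not on the reaction energy's own accuracy. On this step the coarser rule gives 27.3 kcal/mol against 26.2 kcal/mol computed: 1.1 kcal/mol apart, inside the coarser rule's margin of 1.4 kcal/mol. The class's rule on this step: 31.1 kcal/mol less 4.9 kcal/mol gives 26.2 kcal/mol, which is the computed value to the tenth; of the two the class's rule lands nearer.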